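A: Start at the reactant end, with every bond still as drawn. The reactant is `C[c:7]1o[cH:8][n:5][c:6]1N`, a ring of five atoms holding one oxygen and one nitrogen. C7 carries the methyl group and is bonded to the ring oxygen and to C6. C6 carries the amino group and is bonded to N5. C8 bears a hydrogen and stands between the ring oxygen and N5.

B: And the product?

A: It is `C[C:7]12O[CH:8]1[N:5]=[C:6]2N`. The bond C7-C8 forms across the ring. C7 and C8 are both bonded to the ring oxygen, so these three atoms close a ring of three. On the other side C7, C8, N5 and C6 make a ring of four.

B: What of the bonds already there?

A: As drawn, C7-C6 drops to a single bond, C8-N5 drops to a single bond, and C6-N5 rises to a double bond. That makes four bonds that change.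

B: Then my questions. Do the four change in one go or in turns? Where on the path does the transition state lie? How high is it? And how long is C7-C8 at the top?

A: Two conventions are needed for that. On bonding, by bond order is meant the Wiberg bond order in the IAO basis, by charge the IAO charge. On energies, energies are given in electronic energy at B3LYP-D3(BJ)/def2-SVP in the gas phase, unless something else is named, and a barrier is counted from the minimum at the reactant end of the path.

B: Take the sequence.

A: The calculation finds that along the path the bonds change in one stage.

B: Now the top of the path. I want the place, the energy, and the gap between the two carbons there.

A: The calculation gives that at 15% of the stretch of the path in which the bonds change the electronic energy at B3LYP-D3(BJ)/def2-SVP in the gas phase is 90.3 kcal/mol above the minimum at the reactant end of the path, with C7-C8 at 1.82 Å (bond order 0.37).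

B: How is that place judged?

A: Judged by how far the bond changes have come, the transition state is early.

B: So the barrier of this step is what?

A: The calculation gives a barrier of 90.3 kcal/mol in electronic energy above the minimum at the reactant end of the path at B3LYP-D3(BJ)/def2-SVP in the gas phase. On the same geometries, the second method gives a barrier of 86.5 kcal/mol in electronic energy above the minimum at the reactant end of the path at ωB97M-V/def2-TZVP//B3LYP-D3(BJ)/def2-SVP in the gas phase.

B: Where along the stretch does the new bond reach its midpoint?

A: By the calculation, C7-C8 is half changed at 27% of the stretch of the path in which the bonds change.

B: Then go to the product end. Look at the ring of three once more: the length of the carbon-carbon bond, its bond order, and the energy at which the path arrives.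

A: The calculation gives that at 94% of the stretch of the path in which the bonds change the electronic energy at B3LYP-D3(BJ)/def2-SVP in the gas phase is 71.5 kcal/mol above the minimum at the reactant end of the path, with C7-C8 at 1.51 Å (bond order 0.91).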